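Here is the step as drawn: `Clc1ccc([N:6]=[N+:2]=[N-:7])cc1.C/[CH:1]=[CH:4]/[N+](=O)[O-]>>C[C@@H:1]1[N:7]=[N:2][N:6](c2ccc(Cl)cc2)[C@H:4]1[N+](=O)[O-]`. I read the left side first. N6 carries the benzene ring, with chlorine on the opposite ring carbon. N2 stands in the middle of the nitrogen chain with a formal plus charge. N7 is the open end of that chain, with a formal minus charge. C4 carries the nitro group and one hydrogen. C1 carries the methyl group and one hydrogen. C4 and C1 share a double bond.

Now I pair the ends. On the right side N6 is bonded to C4, and N7 is bonded to C1. Two bonds form: N6-C4 and N7-C1. C4-C1 drops to a single bond. N6-N2 drops to a single bond. The nitro group stays on C4, the methyl group stays on C1, and the chlorinated ring stays on N6.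

As drawn, from left to right, this step is a 1,3-dipolar cycloaddition of an azide to an alkene.

At the saddle point the reacting atoms form a ring of five atoms. I pin down where that structure comes from. The saddle point and the minima on both sides were optimised at B3LYP-D3(BJ)/def2-SVP. Every other level I use is a single point on those geometries. A barrier is always a barrier at some level, so I ask plainly. How high is this saddle point at its own level? What does each other level do to that number? What does the whole step come to at each level?

I fix the convention now: what follows is electronic energy at B3LYP-D3(BJ)/def2-SVP in the gas phase, with each barrier counted from the separated molecules, wherever nothing else is named.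

I take the shifts before the barriers themselves. I begin with the level that changes only the basis set. For this pair of molecules, in electronic energy in the gas phase, the change from B3LYP-D3(BJ)/def2-SVP to B3LYP-D3(BJ)/def2-TZVP//B3LYP-D3(BJ)/def2-SVP raises the barrier, counted from the separated molecules, by 4.7 kcal/mol. Two levels on that same basis set carry other functionals, and I take them one after the other. In electronic energy in the gas phase, the change from B3LYP-D3(BJ)/def2-SVP to PBE0-D3(BJ)/def2-TZVP//B3LYP-D3(BJ)/def2-SVP raises the barrier, counted from the separated molecules, by 3.4 kcal/mol. Next, in electronic energy in the gas phase, the change from B3LYP-D3(BJ)/def2-SVP to M06-2X/def2-TZVP//B3LYP-D3(BJ)/def2-SVP raises the barrier, counted from the separated molecules, by 8.9 kcal/mol. The last level changes functional and basis set at once. Here, in electronic energy in the gas phase, the change from B3LYP-D3(BJ)/def2-SVP to ωB97X-D/6-311+G(d,p)//B3LYP-D3(BJ)/def2-SVP raises the barrier, counted from the separated molecules, by 5.7 kcal/mol.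

Now I turn to the barriers, in that same order. My starting number is a 12.5 kcal/mol barrier above the separated molecules, in electronic energy at B3LYP-D3(BJ)/def2-SVP in the gas phase. The first single point leaves a 17.2 kcal/mol barrier above the separated molecules, in electronic energy at B3LYP-D3(BJ)/def2-TZVP//B3LYP-D3(BJ)/def2-SVP in the gas phase. The second brings a 15.9 kcal/mol barrier above the separated molecules, in electronic energy at PBE0-D3(BJ)/def2-TZVP//B3LYP-D3(BJ)/def2-SVP in the gas phase. The third brings a 21.4 kcal/mol barrier above the separated molecules, in electronic energy at M06-2X/def2-TZVP//B3LYP-D3(BJ)/def2-SVP in the gas phase. The fourth closes the series with an 18.2 kcal/mol barrier above the separated molecules, in electronic energy at ωB97X-D/6-311+G(d,p)//B3LYP-D3(BJ)/def2-SVP in the gas phase.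

The two ends of the step remain, and I keep the same order. I start from a reaction energy that comes to -27.6 kcal/mol between the separate, relaxed molecules of the two sides, in electronic energy at B3LYP-D3(BJ)/def2-SVP in the gas phase. Next I have a reaction energy that comes to -20.7 kcal/mol between the separate, relaxed molecules of the two sides, in electronic energy at B3LYP-D3(BJ)/def2-TZVP//B3LYP-D3(BJ)/def2-SVP in the gas phase. After it stands a reaction energy that comes to -29.7 kcal/mol between the separate, relaxed molecules of the two sides, in electronic energy at PBE0-D3(BJ)/def2-TZVP//B3LYP-D3(BJ)/def2-SVP in the gas phase. Then I have a reaction energy that comes to -27.3 kcal/mol between the separate, relaxed molecules of the two sides, in electronic energy at M06-2X/def2-TZVP//B3LYP-D3(BJ)/def2-SVP in the gas phase. The series ends with a reaction energy that comes to -31.2 kcal/mol between the separate, relaxed molecules of the two sides, in electronic energy at ωB97X-D/6-311+G(d,p)//B3LYP-D3(BJ)/def2-SVP in the gas phase.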